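Question: what does "the barrier" mean for the cycloaddition `FC(F)(F)[C:2]([CH:7]=[CH2:6])=[CH2:9].O=C1NC(=O)[CH:3]=[CH:5]1>>O=C1NC(=O)[C@H:3]2[CH2:9][C:2](C(F)(F)F)=[CH:7][CH2:6][C@@H:5]12`, and how does its value depend on the kind of energy and on the starting point of the count?

Two bonds have to be made, C6-C5 forms and C9-C3 forms. No bond is broken outright. C6-C7 drops to a single bond, C2-C9 drops to a single bond and C5-C3 drops to a single bond, while C7-C2 rises to a double bond. The diene `[CH2:6]=[CH:7][C:2](=[CH2:9])C(F)(F)F` carries a trifluoromethyl group on C2, and the partner `O=C1[CH:5]=[CH:3]C(=O)N1` brings C3 and C5 as part of a five-membered ring. At the transition state the reacting atoms form a ring of six atoms, in the exo arrangement. How high does this one saddle point lie, and above what?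

An energy needs a convention: barriers are counted from the separated molecules; unless something else is named they are given in electronic energy, in the gas phase, at ωB97M-V/def2-TZVP//B3LYP-D3(BJ)/def2-SVP. For the saddle point the calculation finds a 14.0 kcal/mol barrier in electronic energy above the separated molecules at ωB97M-V/def2-TZVP//B3LYP-D3(BJ)/def2-SVP in the gas phase.

What happens on going through the kinds of energy? With the vibrations in their ground states included, the result is a 15.4 kcal/mol barrier in electronic energy with zero-point energy above the separated molecules at ωB97M-V/def2-TZVP//B3LYP-D3(BJ)/def2-SVP in the gas phase. Thermal terms come next and lead to a 14.8 kcal/mol barrier in enthalpy above the separated molecules at ωB97M-V/def2-TZVP//B3LYP-D3(BJ)/def2-SVP in the gas phase. The free energy of activation is the difference in free energy between the transition state and the chosen starting point, and it is the quantity that enters the rate constant. Here it comes out as a 27.8 kcal/mol barrier in free energy (harmonic, 1 atm) above the separated molecules at ωB97M-V/def2-TZVP//B3LYP-D3(BJ)/def2-SVP in the gas phase. With the low vibrational modes handled differently, the same saddle point has a 28.8 kcal/mol barrier in free energy (low modes after Grimme, 1 atm) above the separated molecules at ωB97M-V/def2-TZVP//B3LYP-D3(BJ)/def2-SVP in the gas phase. A change of standard state then yields a 26.9 kcal/mol barrier in free energy (low modes after Grimme, 1 M) above the separated molecules at ωB97M-V/def2-TZVP//B3LYP-D3(BJ)/def2-SVP in the gas phase.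

From where else can the count start? The two molecules form a complex on their way to the saddle point, and this complex is a starting point of its own. Counted from there, the computed value is an 18.3 kcal/mol barrier in electronic energy above the complex of the two partners at ωB97M-V/def2-TZVP//B3LYP-D3(BJ)/def2-SVP in the gas phase.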